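Which bonds change in this step, and what barrier does the calculation give for it? The step as drawn is `O=[S@@:4](C1OCCO1)[O:5][CH2:1][C:3]#[CH:2]>>O=[S@:4](C1OCCO1)([CH:2]=[C:3]=[CH2:1])=[O:5]`, and S4 in the reactant carries a doubly bonded oxygen, the single-bonded O5, and a ring carbon that stands between the two oxygens of a saturated five-membered ring. As drawn, from left to right, this step is a [2,3] rearrangement of a propargyl sulfinate to an allenyl sulfone. O5 also bears the methylene carbon C1; C1 is bonded to C3, and C3 is joined by a triple bond to C2, the terminal alkyne carbon, which carries one hydrogen. The new bond C2-S4 forms, and C1-O5 breaks. C3-C1 rises to a double bond, O5-S4 rises to a double bond, and C2-C3, triple in the reactant, is a double bond in the product. The product has two doubly bonded oxygens on S4 and an allene chain, with a methylene at C1 and S4 and one hydrogen at C2. At the saddle point the reacting atoms S4, O5, C1, C3 and C2 form a ring of five atoms. Every barrier here is an electronic energy at B3LYP-D3(BJ)/def2-SVP; a barrier is counted from the reactant at its lowest located minimum; nothing was optimised in a solvent model: the gas-phase geometries are kept, and the energy in such a model is computed on them as they are. The barrier of this step is 34.5 kcal/mol in the gas phase, 32.9 kcal/mol in a conductor-like polarizable continuum model of toluene; that makes a shift of -1.6 kcal/mol. In the class as counted, 79 steps, the shift of the barrier has -1.0 kcal/mol as its median and -1.6 kcal/mol to -0.7 kcal/mol as the span of eight in ten; this step belongs to those counted and lies at the lower edge of that span. When a further step of the class is taken up, the barrier in the gas phase less 1.0 kcal/mol serves as the estimate of the one in the conductor-like model of toluene; that estimate has a margin of 0.6 kcal/mol (so far does the span reach from its median); the margin takes up the spread of the shift: how near a continuum model comes to a real solvent is another matter; with 0.6 kcal/mol of margin on 1.0 kcal/mol, eight cases of ten share the sign of the shift, while its size runs from -1.6 kcal/mol to -0.7 kcal/mol. On the present step 34.5 kcal/mol less 1.0 kcal/mol comes out at 33.5 kcal/mol; the calculation in the conductor-like model of toluene gives 32.9 kcal/mol, a distance of 0.6 kcal/mol, inside the margin; the barrier in the gas phase, left as it is, lies 1.6 kcal/mol from the value computed in the conductor-like model of toluene. Oxidised sulfur needs a larger basis than def2-SVP. With the geometries unchanged, a better level, ωB97M-V/def2-TZVP, gives this step a gas-phase barrier of 29.0 kcal/mol.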